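In `C[C:6](C)=[N+:1]([O-:2])[CH:7]=O>>C[C:6](C)=[N:1][O:2][CH:7]=O` the reacting nitrogen N1 has three neighbours as drawn: the oxygen O2, the formyl carbon C7 and the carbon C6, which bears two methyl groups. A carbon-oxygen bond forms and a carbon-nitrogen bond breaks: this pattern the step shares with the other members of its class, steps that start from one molecule, all from a public data set, all recomputed alike. Membership goes by the changing bonds and by which of them share an atom, not by what else the molecule bears; the largest member has 10 non-hydrogen atoms. The reactant is a nitrone with a formyl group on its nitrogen, and it holds seven non-hydrogen atoms. N1 bears the formal positive charge and is joined to C6 by a double bond. O2 bears the formal negative charge and is bonded to N1 alone. C7 carries one hydrogen and a doubly bonded oxygen, and its third bond runs to N1. The two bonds that are made and broken share C7, and the atoms at their other ends, N1 and O2, are bonded to each other. C7-N1 breaks and C7-O2 forms, which takes the formyl group from the nitrogen to the neighbouring oxygen. The product is an isomer of the reactant. In it the new C7-O2 bond makes O2 the link between N1 and C7, and neither N1 nor O2 bears a formal charge. N1 has C6 and O2 as its two neighbours, and C7 now belongs to a formate ester group. Barriers from the minimum at the reactant end of the path, in electronic energy, in the gas phase, on geometries optimised at B3LYP-D3(BJ)/def2-SVP. At B3LYP/def2-SVP this step's barrier is 19.2 kcal/mol, at B3LYP-D3(BJ)/def2-SVP 20.5 kcal/mol: a move by +1.3 kcal/mol. Among the 145 steps of its class computed alike the median move is +0.8 kcal/mol; between +0.2 kcal/mol and +1.2 kcal/mol lie eight of ten: this step lies over the upper end of that span. The barrier at B3LYP/def2-SVP with the class's median added came within 0.6 kcal/mol of the barrier at B3LYP-D3(BJ)/def2-SVP in eight of ten or more of these steps: allow for as much on a next step of the class. If nothing is added, this step's barrier at B3LYP/def2-SVP is 1.3 kcal/mol off the one at B3LYP-D3(BJ)/def2-SVP; adding the median gives 20.0 kcal/mol and leaves 0.5 kcal/mol: within the allowance; the allowance is the greater distance from the median to an end of the span, so a step past the end nearer the median may still lie within it. This step belongs to the 145 steps counted.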